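`C[C:2](=[O:8])[C:7](C1CCC1)=[C:4]=[O:9].[CH2:1]=[O:3]>>C[C:2]1=[C:7](C2CCC2)[C:4](=[O:9])[O:3][CH2:1][O:8]1`

`C[C:2](=[O:8])[C:7](c1ncco1)=[C:4]=[O:9].[CH2:1]=[O:3]>>C[C:2]1=[C:7](c2ncco2)[C:4](=[O:9])[O:3][CH2:1][O:8]1`

The two reactions shown share their class: either one, taken from left to right as drawn, is a [4+2] cycloaddition of an alpha-oxoketene with a carbonyl compound to a 1,3-dioxin-4-one.

Both reactions share one reacting framework. On the left-hand side stand two molecules: formaldehyde, made of C1 and O3, and an alpha-oxoketene in which C7 joins the ketene carbon C4, which bears O9, to the acetyl carbon C2, which bears O8. On the right-hand side stands a single molecule with a six-membered ring. That ring runs through C2, C7, C4, O3, C1 and O8, and O8 closes it back to C2. The right-hand side has two bonds that the left-hand side lacks: O8-C1 forms and C4-O3 forms. No pair of atoms bonded on the left-hand side is parted on the right-hand side. C1-O3 drops to a single bond, O8-C2 drops to a single bond, and C7-C4 drops to a single bond, while C2-C7 rises to a double bond. The one changed group is the substituent on C7: a cyclobutyl ring in the cyclobutyl member, an oxazol-2-yl ring in the oxazol-2-yl member. On the left-hand side this group sits directly on C7, an atom whose bonds change. On the right-hand side it sits on the same atom, now a ring member and one end of the C2-C7 double bond.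

The reaction energies compared are electronic ones, from the single level B3LYP-D3(BJ)/def2-SVP; either member's reaction energy is a difference between the separate, relaxed molecules of the two sides: right-hand side less left-hand side; the structures of reactants and products were optimised once, in the gas phase, and both media use them; lower means further towards the negative; at 1.0 kcal/mol or less apart, two reaction energies are too close to call. The reaction energies in the gas phase are -36.5 kcal/mol (the cyclobutyl member) and -36.9 kcal/mol (the oxazol-2-yl member): a difference of 0.4 kcal/mol, too close to call. In a conductor-like polarizable continuum model of acetonitrile, -35.5 kcal/mol is computed as the reaction energy of the cyclobutyl member, -37.2 kcal/mol as that of the oxazol-2-yl member; the oxazol-2-yl member's reaction energy is the lower of the two, by 1.7 kcal/mol. The difference, the oxazol-2-yl member's reaction energy less the cyclobutyl member's, is itself a reaction energy: that of a formal exchange, the oxazol-2-yl member's reaction run forwards and the cyclobutyl member's run backwards. From the gas phase to the conductor-like model of acetonitrile, +1.0 kcal/mol is the shift of the cyclobutyl member's reaction energy and -0.3 kcal/mol that of the oxazol-2-yl member's; with its sign, the difference is -0.4 kcal/mol before and -1.7 kcal/mol after the change, 1.3 kcal/mol apart. From 468 reactions of this class 824 pairs were formed and counted: a pair's difference changes by a median of 0.5 kcal/mol, against 1.7 kcal/mol for a reaction energy alone, both as sizes; in eight pairs out of ten the change is 1.1 kcal/mol or less; a lower member can be named in the gas phase in 551 pairs: in the conductor-like model of acetonitrile the same member is lower in 502, the other in 1, and the call is too close in 48; this pair was itself counted. Given a further pair from this class, take the difference in the conductor-like model of acetonitrile to be its value in the gas phase: within 1.1 kcal/mol of that value eight times out of ten; the ranking is kept in 502 of 551 ranked pairs; single reaction energies are shifted at least twice as much, 1.7 kcal/mol against 0.5 kcal/mol in the median; the counts compare one setting with the other and give no verdict on the continuum model. This pair's own difference changes by 1.3 kcal/mol between the two settings, outside the rule's 1.1 kcal/mol; the call is too close in the gas phase; in the conductor-like model of acetonitrile the lower reaction energy belongs to the oxazol-2-yl member.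

How often such an estimate holds was counted on some computed cases of the class; for further cases it may hold less often.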